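`c1c(c(OC)cc(c1)C[C:6](c1c(OC(C)=O)cccc1)=[CH2:4])OC.[CH:9]1CCCCC1`

The bonds to account for are C4-C9 and C4-C6, and both stand in the reaction as drawn: `c1c(c(OC)cc(c1)C[C:6](c1c(OC(C)=O)cccc1)=[CH2:4])OC.[CH:9]1CCCCC1>>c1([C:6]([CH2:4][CH:9]2CCCCC2)Cc2ccc(OC)c(c2)OC)c(cccc1)OC(=O)C`. No bond breaks in it. C4-C9 is the new bond, between C4 of the substrate and C9 of the cyclohexyl radical. C4-C6 becomes a single bond. The change drawn is an addition of a carbon radical to the methylene carbon of a vinyl arene.

What sits at the reacting atoms? Beside C6, C4 carries only two hydrogens. C6 carries two carbon groups: an aryl ring with the ester group next to the point of attachment, and a methylene linked on to a ring with two methoxy groups. C9 is a ring carbon bearing one hydrogen. In the product the unpaired electron is drawn on C6.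

Before any energy, a sceptic wants the geometry. How close does C9 stand to C4 at the transition state, and has C4-C6 changed there at all? That second question needs a reference: the computed substrate has C4-C6 measuring 1.33 Å in the path's first minimum. The computed geometry answers both with C4-C9 measuring 2.32 Å at the saddle, beside a C4-C6 separation of 1.36 Å in the transition structure. And how do the two bonds look as single bonds? Here the optimised structure has C4-C9 of length 1.55 Å at the product end and C4-C6 at 1.50 Å at the end of the path.

The energies remain: how high is the climb, and where does the step come out? For these, the measure is gas-phase electronic energy, from the partners' complex. The source of energies and structures is OrbMol v2 (a neural network potential). The computation returns a barrier of 4.3 kcal/mol. For the second question, the computed answer is a reaction energy of -29.7 kcal/mol, from one end of the path to the other. The start is one located arrangement of the partners, in one conformer, which need not be the lowest. The potential imitates ωB97M-V in def2-TZVPD.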